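`Fc1ccccc1[C:9]#[N+:1][S-:2].c1cc([C:6]#[CH:8])co1>>Fc1ccccc1-[c:9]1[n:1][s:2][cH:8][c:6]1-c1ccoc1`

`COC(=O)C[C:9]#[N+:1][S-:2].c1cc([C:6]#[CH:8])co1>>COC(=O)C[c:9]1[n:1][s:2][cH:8][c:6]1-c1ccoc1`

The two reactions drawn here belong to one class: read from left to right, each is a 1,3-dipolar cycloaddition of a nitrile sulfide to an alkyne.

Same alkyne in both: a furan ring carrying an ethynyl group, with C6 as the alkyne carbon bonded to the furan and C8 as the terminal carbon bearing hydrogen. Same reacting core on the other partner too: a chain of C9, N1 and S2, with C9 triple-bonded to N1, a formal positive charge on N1 and a formal negative charge on S2. In both reactions two new bonds form, C9-C6 and S2-C8, and no bond is lost outright. C9-N1 and C6-C8 are each drawn triple in the reactants and as ring bonds in the product.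

The one group that is changed is the substituent on C9. It stands directly on a reacting atom, the carbon of the new bond C9-C6. In the 2-fluorophenyl member, C9 carries a benzene ring, attached through a ring carbon whose neighbour in the ring bears fluorine. In the (methoxycarbonyl)methyl member, C9 carries a methylene carbon, and that methylene is bonded to the carbonyl carbon of a methyl ester.

Each product is an isothiazole, a five-membered ring with sulfur and nitrogen side by side. Around that ring the atoms run C9, N1, S2, C8, C6 and back to C9. C9 keeps the changed group, C6 keeps the furan ring and C8 keeps its hydrogen.

A gap is called only where it is larger than 1.0 kcal/mol; the kind of energy and the medium stay the same throughout: electronic energy, in the gas phase; both levels are asked on one set of geometries, optimised at B3LYP-D3(BJ)/def2-SVP; the zero of both barriers is the separated molecules.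

The 2-fluorophenyl member's barrier stands at 6.7 kcal/mol and the (methoxycarbonyl)methyl member's at 4.6 kcal/mol at B3LYP-D3(BJ)/def2-SVP; between the two lies a gap of 2.1 kcal/mol, the (methoxycarbonyl)methyl member being the lower.

The barriers at ωB97M-V/def2-TZVP are 10.1 kcal/mol for the 2-fluorophenyl member and 9.0 kcal/mol for the (methoxycarbonyl)methyl member: the (methoxycarbonyl)methyl member has the lower one, by 1.1 kcal/mol.

Set against B3LYP-D3(BJ)/def2-SVP, ωB97M-V/def2-TZVP moves the 2-fluorophenyl member's barrier by +3.4 kcal/mol and the (methoxycarbonyl)methyl member's by +4.4 kcal/mol: the gap (the (methoxycarbonyl)methyl member's barrier less the 2-fluorophenyl member's) goes from -2.1 kcal/mol to -1.1 kcal/mol and so moves by 1.0 kcal/mol.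

With 312 pairs of 247 reactions of this class counted, by size, the median move is 3.8 kcal/mol for a barrier and 0.3 kcal/mol for a gap, and eight gaps of ten move by 0.7 kcal/mol or less; 99 of the pairs have a gap that is called at B3LYP-D3(BJ)/def2-SVP: at ωB97M-V/def2-TZVP the order is kept in 84 of these, turned round in none and too close to call in 15; the count holds this pair too.

For a further pair of this class, the gap at B3LYP-D3(BJ)/def2-SVP carries over to ωB97M-V/def2-TZVP as it is, within 0.7 kcal/mol in eight cases of ten; the barriers themselves move at least twice as far: 3.8 kcal/mol in the median against 0.3 kcal/mol; none of these numbers says how accurate either level is.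

For this pair the gap's move is 1.0 kcal/mol: beyond the 0.7 kcal/mol of eight in ten; the (methoxycarbonyl)methyl member has the lower barrier at B3LYP-D3(BJ)/def2-SVP and at ωB97M-V/def2-TZVP alike: the order holds.

How often such an estimate holds was counted on some computed cases of the class; for further cases it may hold less often.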